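In the sulfoxide `CO[CH2:7][CH2:6][S@:8](C)=[O:5]`, a methoxy group sits on C7 and the sulfur S8 sits on C6, and C7 and C6 are directly bonded. S8 also carries a methyl group and the oxygen O5, and it is a stereocentre as drawn. C7 carries two hydrogens, one of them named H7. On the right stand methyl vinyl ether `CO[CH:7]=[CH2:6]` and methanesulfenic acid `C[S:8][OH:5]`. The step drawn here, read from left to right, is a sulfoxide syn elimination. H7 passes from C7 to O5: the H7-C7 bond breaks and the H7-O5 bond forms. The C6-S8 bond breaks, and that separates the two products. C7-C6 rises to a double bond, with the methoxy group on C7 as one of its substituents. O5 ends as the hydroxyl oxygen on S8, and S8 is no longer bonded to carbon C6. The barriers told here are electronic energies, all at B3LYP-D3(BJ)/def2-SVP; as its zero a barrier has the reactant at its lowest located minimum; a solvent model enters by single points alone, on the geometries optimised in the gas phase. In the gas phase this step's barrier is 26.0 kcal/mol; in a conductor-like polarizable continuum model of toluene it is 27.7 kcal/mol, a shift of +1.7 kcal/mol with the change of medium. In the class as counted, 106 steps, eight of ten shifts lie from +0.4 kcal/mol to +1.6 kcal/mol, around a median of +1.1 kcal/mol; this step, itself counted, lies above that span. For a further step that belongs to this class, to get the barrier in the conductor-like model of toluene, add 1.1 kcal/mol to the one in the gas phase; the margin that goes with the estimate is 0.7 kcal/mol, the farthest that the span runs from its median; the margin is on the shift alone, not on how true the continuum model is; more than half of the median shift is margin here (0.7 kcal/mol of 1.1 kcal/mol): the direction carries to a further step, the size much less so. On the present step 26.0 kcal/mol plus 1.1 kcal/mol comes out at 27.1 kcal/mol; computed in the conductor-like model of toluene, the barrier is 27.7 kcal/mol, and that leaves 0.6 kcal/mol, inside the margin; had nothing been added, 1.7 kcal/mol would lie between the two; the margin goes by the span's longer side, so a step past the end that lies nearer the median may still be inside it. This step's gas-phase barrier is better taken from ωB97M-V/def2-TZVP, which on the same geometries gives 39.6 kcal/mol.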